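Study note on one step: `C[S:2]Cc1ccccc1F.C#C[CH2:6][Br:1]>>C#C[CH2:6][S@@+:2](C)Cc1ccccc1F.[Br-:1]`.

On seeing these structures the forecaster thought that the sulfur should be a moderately good nucleophile. As drawn, from left to right, this step is a bimolecular alkylation of a sulfide by an alkyl halide to a sulfonium salt. Partner A is `C[S:2]Cc1ccccc1F`, which bears S2, and partner B is `C#C[CH2:6][Br:1]`, which bears Br1 and C6.

Reading the drawing: S2 carries a methyl group and a benzyl group, and the ring of that benzyl group has a fluorine on the carbon next to the point of attachment. C6 is a methylene carbon joined to the alkyne on one side and to Br1 on the other. The new bond is S2-C6 and the bond that breaks is C6-Br1. Two neutral molecules go in, and a sulfonium cation and a bromide anion come out.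

The forecaster judged that the ring fluorine would be too remote to matter much. It reasoned that the triple bond next to C6 should help the transition state through its pi system. The forecaster expected C6 to behave like a benzylic or allylic centre and to be a better substrate than a simple primary alkyl halide. Bromide was expected to be a good leaving group. The forecaster assumed that the polar medium would stabilise the charge separation. The forecaster pictured C6-Br1 stretched appreciably beyond its normal length. It pictured S2-C6 still noticeably longer than a standard sulfonium bond. The two distances should come out about equal. The forecaster concluded that the barrier from the encounter complex should be modest for this pair. The transition state should be central.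

Now the calculation, and the shape of the path comes next: the path runs in one stage. What about the new bond? The product side has an S2-C6 distance of 1.84 Å at the product end of the path, and the optimised saddle point has an S2-C6 distance of 2.52 Å at the transition state. The forecast of 2.40 Å for S2-C6 was 0.12 Å too short, which counts as a hit.

Next, the breaking bond. The path opens with a C6-Br1 distance of 2.00 Å at the reactant end of the path, and the saddle point has a C6-Br1 distance of 2.56 Å at the transition state. The forecast of 2.42 Å for C6-Br1 was 0.14 Å too short, which counts as a hit.

The optimised structure has a single imaginary frequency of 351i cm-1. Of the stretching of the two forming and breaking bonds in the imaginary mode, S2-C6 makes up 54%.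

Charges are IAO charges and bond orders are Wiberg bond orders in the IAO basis. On that footing, how far have the two bonds come? The saddle point shows a bond order of 0.35 for S2-C6 at the transition state and a bond order of 0.41 for C6-Br1. S2-C6 stands at 37% of its change in bond order, and C6-Br1 stands at 57% of its change in bond order. On average the two forming and breaking bonds stand at 47% of their change in bond order, and the calculation puts a synchronicity of 0.79 at the transition state beside that figure. The blind forecast that the transition state would be central holds: this is a central transition state.

Where does the charge go? The calculation assigns 0.04 e on S2 at the reactant end of the path and 0.29 e on S2 at the transition state. For the leaving atom the pair is -0.10 e on Br1 at the reactant end of the path and -0.61 e on Br1 at the transition state. Counted by molecule, partner A has given up 0.35 e of charge at the transition state, and partner B has taken up 0.35 e of charge at the transition state.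

Energies next. Energies are given in electronic energy at B3LYP-D3(BJ)/ma-def2-SVP (with p functions on hydrogen) in a conductor-like polarizable continuum model of acetonitrile, unless something else is named, and a barrier is counted from the complex of the two partners; the geometries were optimised in that medium too. Turning to the orbitals, the gap from the HOMO of partner A to the LUMO of partner B, 4.8 eV, is smaller than the gap from the HOMO of partner B to the LUMO of partner A, 6.9 eV.

What does it cost to bring each molecule into its saddle-point geometry? Here the electronic distortion energy of partner A at B3LYP-D3(BJ)/ma-def2-SVP (with p functions on hydrogen) in a conductor-like polarizable continuum model of acetonitrile, 1.0 kcal/mol, is smaller than that of partner B, 19.2 kcal/mol. Opposite that cost stands an electronic interaction energy of -12.1 kcal/mol between the two distorted partners at the transition state at B3LYP-D3(BJ)/ma-def2-SVP (with p functions on hydrogen) in a conductor-like polarizable continuum model of acetonitrile.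

The step as a whole comes with a reaction energy in electronic energy between the minima at the two ends of the path at B3LYP-D3(BJ)/ma-def2-SVP (with p functions on hydrogen) in a conductor-like polarizable continuum model of acetonitrile that comes to -6.8 kcal/mol.

The climb itself comes out as a barrier of 13.3 kcal/mol in electronic energy above the complex of the two partners at B3LYP-D3(BJ)/ma-def2-SVP (with p functions on hydrogen) in a conductor-like polarizable continuum model of acetonitrile. The blind forecast of 18.0 kcal/mol for the barrier in electronic energy above the complex of the two partners at B3LYP-D3(BJ)/ma-def2-SVP (with p functions on hydrogen) in a conductor-like polarizable continuum model of acetonitrile was 4.7 kcal/mol too high. On the same geometries the more reliable ωB97M-V/def2-TZVP gives this step a barrier of 21.9 kcal/mol.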